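`C[C:1](C)=[CH:8][N+](=O)[O-].Fc1ccc([C:3](=[O:2])[O:7][OH:6])cc1>>C[C:1]1(C)[C@@H:8]([N+](=O)[O-])[O:6]1.Fc1ccc([C:3]([OH:2])=[O:7])cc1`

`C[C:1](C)=[CH:8]F.Fc1ccc([C:3](=[O:2])[O:7][OH:6])cc1>>C[C:1]1(C)[C@H:8](F)[O:6]1.Fc1ccc([C:3]([OH:2])=[O:7])cc1`

One class holds both reactions shown: taken from left to right as drawn, either one is an epoxidation of an alkene by a peracid (the Prilezhaev reaction).

Same in the nitro member and the fluoro member: the peracid on the left-hand side, and the fluorinated carboxylic acid on the right-hand side. Next to the peracid stands an alkene with a double bond between C1 and C8. C1 carries two methyl groups, and C8 carries a hydrogen and the group that varies. On the right-hand side the alkene has become an epoxide, a three-membered ring. Its ring atoms are C1, C8 and O6.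

Bond changes, the same for the two members. Three bonds are new: C1-O6 and C8-O6 close the ring, and H6-O2 forms on the acid. Two are gone: O6-O7 breaks and O6-H6 breaks. C1-C8 drops to a single bond. On the acid, C3-O2 drops to a single bond and O7-C3 rises to a double bond, which makes O7 the carbonyl oxygen on the right-hand side, where O2 held that place on the left.

The one changed group: a nitro group, bonded through its nitrogen, in the nitro member; a fluorine atom in the fluoro member. On the left-hand side it sits directly on C8, an alkene carbon whose bonds change. On the right-hand side it sits on C8 as well, now a ring carbon of the epoxide.

Both reaction energies are defined alike: the difference between the separate, relaxed molecules of the two sides, with the left-hand side subtracted; only the medium changes; the reaction energies stay electronic and at B3LYP-D3(BJ)/def2-SVP; structures are not part of the comparison: reactants and products are the gas-phase ones in both media; lower means more negative or less positive, and a lower member is named only where the two differ by more than 1.0 kcal/mol.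

Taken in the gas phase, the reaction energy is -50.0 kcal/mol in the nitro member's case and -56.3 kcal/mol in the fluoro member's: a difference of 6.3 kcal/mol, and the fluoro member lies lower.

The reaction energies in a conductor-like polarizable continuum model of acetonitrile are -51.8 kcal/mol (the nitro member) and -59.3 kcal/mol (the fluoro member): a difference of 7.5 kcal/mol, and the fluoro member lies lower.

The difference, the fluoro member's reaction energy less the nitro member's, is what a formal exchange would cost or give: the fluoro member's reaction forwards together with the nitro member's backwards.

On going from the gas phase to the conductor-like model of acetonitrile the reaction energy of the nitro member shifts by -1.8 kcal/mol, the one of the fluoro member by -3.0 kcal/mol: the difference goes from -6.3 kcal/mol to -7.5 kcal/mol, a change of 1.2 kcal/mol.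

For this class the count runs over 570 pairs, which draw on 412 reactions: a pair's difference changes by a median of 0.3 kcal/mol, against 2.7 kcal/mol for a reaction energy alone, both as sizes; in eight pairs out of ten the change is 0.8 kcal/mol or less; 314 pairs can be ranked in the gas phase, and in the conductor-like model of acetonitrile the ranking is unchanged in 288, reversed in none and lost, as too close, in 26; that count includes this pair.

In the case of one more pair from this class, take the difference as it stands in the gas phase and use that value in the conductor-like model of acetonitrile: eight pairs out of ten stay within 0.8 kcal/mol; in 288 of the 314 ranked pairs the lower member stays the same; one reaction energy alone shifts by 2.7 kcal/mol in the median, at least double the 0.3 kcal/mol of a difference; what is measured is the change of medium, not the error of the continuum model.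

This pair: a change of 1.2 kcal/mol in the difference, outside the 0.8 kcal/mol that covers eight pairs in ten; and the fluoro member keeps the lower reaction energy from the gas phase to the conductor-like model of acetonitrile.

How often such an estimate holds was counted on some computed cases of the class; for further cases it may hold less often.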